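What happens to the barrier of this ring closure when the acetyl group on the diene is swapped for a bromine atom?

Start with the drawings. The acetyl member is `CC(=O)[C:1]([CH:5]=[CH2:8])=[CH2:9].Clc1ccccc1[CH:6]=[O:4]>>CC(=O)[C:1]1=[CH:5][CH2:8][C@H:6](c2ccccc2Cl)[O:4][CH2:9]1`, and the bromo member is `Br[C:1]([CH:5]=[CH2:8])=[CH2:9].Clc1ccccc1[CH:6]=[O:4]>>Clc1ccccc1[C@@H:6]1[CH2:8][CH:5]=[C:1](Br)[CH2:9][O:4]1`. In both, the aldehyde adds across the two ends of the diene: C8-C6 forms and C9-O4 forms. In the same step C5-C1 rises to a double bond, while C1-C9, C8-C5 and C6-O4 drop to single bonds. The group that varies sits on C1. That atom takes part in neither new bond, but it stands right next to C9, the end that bonds to the oxygen. Both members run on an exo path, and their reacting atoms form a ring of six atoms at the transition state.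

Now take the reasoning of a forecaster who saw only the structures. The forecaster reasoned that an aldehyde would profit from a diene with density to give and no extra stabilization to give up. It thought the acetyl group would work against both. It expected conjugation with C1-C9 to be partly lost on the way to the ring, and it expected density to be drawn from the whole diene. The forecaster judged that a bromine atom would be a weaker perturbation, giving back through its lone pairs some of what it withdraws. The forecaster concluded that the bromo member would have the lower barrier, and it guessed a size for the gap.

Unless something else is named, an energy here is an electronic energy at ωB97M-V/def2-TZVP on geometries from B3LYP-D3(BJ)/def2-SVP in the gas phase and a barrier is counted from the separated molecules. Concerning the two barriers, the blind forecast that the bromo member would have the lower barrier does not hold: the barrier in electronic energy above the separated molecules at ωB97M-V/def2-TZVP//B3LYP-D3(BJ)/def2-SVP in the gas phase for the acetyl member, 19.7 kcal/mol, is lower than that for the bromo member, 26.2 kcal/mol. The blind forecast of 2.5 kcal/mol for the gap by which the bromo member would lie below the other, both barriers taken in electronic energy above the separated molecules at ωB97M-V/def2-TZVP//B3LYP-D3(BJ)/def2-SVP in the gas phase, came out 9.0 kcal/mol too large. Put as one figure, the barrier in electronic energy above the separated molecules at ωB97M-V/def2-TZVP//B3LYP-D3(BJ)/def2-SVP in the gas phase of the acetyl member lies 6.5 kcal/mol below that of the bromo member.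

Next, look at each transition state, bond by bond. The bond orders are of Wiberg's kind, in the IAO basis and the charges are IAO charges, at B3LYP-D3(BJ)/def2-SVP. C9 stands on C1. Ask about C9-O4 and then C8-C6. At the transition state of the bromo member, C9-O4 and C8-C6 are about equally far along. Setting the two saddle points side by side, the two members are about the same in the mean share of their change in bond order that the two forming bonds have made, the charge on C8, the charge on C9, the charge on C6, the charge on O4 and the synchronicity, all at the transition state. As for the place on the path, the transition state is central in both members.

Then comes the end of the step, where the reaction energy in electronic energy between the separate, relaxed molecules of the two sides at ωB97M-V/def2-TZVP//B3LYP-D3(BJ)/def2-SVP in the gas phase for the acetyl member, -31.9 kcal/mol, is lower than that for the bromo member, -27.6 kcal/mol. To close, the barrier in electronic energy above the separated molecules at B3LYP-D3(BJ)/def2-SVP in the gas phase for the bromo member, 20.6 kcal/mol, is higher than that for the acetyl member, 14.2 kcal/mol.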